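The step as drawn is `CC(=O)[N-:4][N+:7](C)=[CH2:6].N#Cc1cccc([C:1]#[CH:3])c1>>CC(=O)[N:4]1[N:7](C)[CH2:6][C:1](c2cccc(C#N)c2)=[CH:3]1`. An acetyl group sits on N4, which bears the formal negative charge, and a methyl group sits on N7, which bears the formal positive charge and is double-bonded to the methylene end C6. On the alkyne, C1 carries an aryl ring with a cyano group on it, while C3 is the terminal carbon and keeps its hydrogen.

The step drawn here, read from left to right, is a 1,3-dipolar cycloaddition of an azomethine imine to an alkyne. Partner A is `[CH2:6]=[N+:7](C)[N-:4]C(C)=O`, which bears N4, C6 and N7, and partner B is `[CH:3]#[C:1]c1cccc(C#N)c1`, which bears C1 and C3. Two bonds form, C6-C1 and N4-C3. C6-N7 drops to a single bond, and C1-C3 is drawn as a triple bond on the left and as a double bond on the right. The product holds a five-membered ring. Throughout this discussion, by bond order is meant the Wiberg bond order in the IAO basis, by charge the IAO charge, at B3LYP-D3(BJ)/def2-SVP.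

The forecaster reasoned that N4 would be the most nucleophilic atom of partner A, even with the acetyl group on it. It reasoned that attack of N4 on C3 would place developing charge on C1, where the electron-poor aryl ring could hold it. The forecaster concluded that N4-C3 should be further along than C6-C1 at the transition state. It expected C6-C1 to stand some way from its final length there. The forecaster thought that partner A should be reactive because its charges are neutralised in the product. It judged that the aryl group should activate partner B. It assumed that a terminal aryl alkyne should be less reactive than a carbonyl-activated partner, and that some distortion of the linear alkyne would be needed.

The optimised saddle point, which has a single imaginary frequency of 310i cm-1, shows 2.39 Å for C6-C1 and 2.13 Å for N4-C3 at the transition state. The forecast of 2.40 Å for C6-C1 was 0.01 Å too long, which counts as a hit. For the nitrogen-carbon contact, the forecast of 2.15 Å for N4-C3 was 0.02 Å too long, which counts as a hit. The path ends with a C6-C1 distance of 1.52 Å at the product end of the path and an N4-C3 distance of 1.39 Å.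

How far has each forming bond come at the saddle point? The two contacts carry a bond order of 0.23 for C6-C1 at the transition state and a bond order of 0.32 for N4-C3. C6-C1 has made 22% of its change in bond order, and N4-C3 has made 28% of its change in bond order. The blind forecast that N4-C3 would be further along than C6-C1 at the transition state has the numbers leaning in its favour: they put N4-C3 ahead, though not by enough on every measure for a firm call. Along the path N4-C3 and C6-C1 change together, and the path has a single stage.

Where does the saddle point lie between the two ends? On average the two forming bonds stand at 25% of their change in bond order at the transition state, and this is an early transition state. Which partner gives up charge on the way there? Partner A has given up 0.12 e of charge at the transition state, and partner B has taken up 0.12 e of charge at the transition state.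

How high is the climb? Here the level is ωB97X-D/def2-TZVP//B3LYP-D3(BJ)/def2-SVP in the gas phase, energies are told in electronic energy and a barrier is measured from the complex of the two partners, save where something else is named. The calculation arrives at a barrier of 13.7 kcal/mol above the complex of the two partners, in electronic energy at ωB97X-D/def2-TZVP//B3LYP-D3(BJ)/def2-SVP in the gas phase. The blind forecast of 16.0 kcal/mol for the barrier in electronic energy above the complex of the two partners at ωB97X-D/def2-TZVP//B3LYP-D3(BJ)/def2-SVP in the gas phase was 2.3 kcal/mol too high. Beyond the saddle point the step ends with a -62.0 kcal/mol reaction energy between the minima at the two ends of the path, in electronic energy at ωB97X-D/def2-TZVP//B3LYP-D3(BJ)/def2-SVP in the gas phase.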